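Let us begin with what is on the board: `COC(=O)[N:5]=[N+:2]=[N-:3].O=C[CH:7]=[CH2:8]>>COC(=O)[N:5]1[N:2]=[N:3][CH2:8][C@@H:7]1C=O`. On the left, N5 of the azide carries a methoxycarbonyl group, and N3 is the bare terminal nitrogen, with N2 between them. In the partner, C7 carries the aldehyde group, while C8 is a methylene end with no substituent beyond its hydrogens.

As drawn, from left to right, this step is a 1,3-dipolar cycloaddition of an azide to an alkene.

Reading across the arrow, we see two bonds form, N5-C7 and N3-C8. In the drawn product, C7-C8 drops to a single bond, N5-N2 drops to a single bond, and N5, N2, N3, C8 and C7 make up a ring of five atoms. The aldehyde group stays on C7, and the methoxycarbonyl group stays on N5.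

We optimise the saddle point and the minima on both sides at B3LYP-D3(BJ)/def2-SVP, and every other level is a single point on those geometries. At the saddle point, the reacting atoms form a ring of five atoms. The carbonyl group on C7 is s-trans, with its oxygen on the side of its bond to C7 away from the double bond C7-C8.

So we have two questions for the board. How high is the barrier at each level, and how many kilocalories separate each level from the geometry's own?

What follows is electronic energy at B3LYP-D3(BJ)/def2-SVP in the gas phase, with each barrier counted from the separated molecules, wherever nothing else is named. For this saddle point, the calculation gives a 14.0 kcal/mol barrier in electronic energy above the separated molecules at B3LYP-D3(BJ)/def2-SVP in the gas phase.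

We now keep the geometries and take the other basis sets in turn. The first of them gives a 12.8 kcal/mol barrier in electronic energy above the separated molecules at B3LYP-D3(BJ)/6-31G(d)//B3LYP-D3(BJ)/def2-SVP in the gas phase. The next brings us to an 18.5 kcal/mol barrier in electronic energy above the separated molecules at B3LYP-D3(BJ)/def2-TZVP//B3LYP-D3(BJ)/def2-SVP in the gas phase. Then we write a different functional beside that same basis set, and we find a 17.4 kcal/mol barrier in electronic energy above the separated molecules at PBE0-D3(BJ)/def2-TZVP//B3LYP-D3(BJ)/def2-SVP in the gas phase.

Now the other end of the path, from the separated reactants to the product. We begin again at the geometry's own level, with a reaction energy of -25.5 kcal/mol in electronic energy between the separate, relaxed molecules of the two sides at B3LYP-D3(BJ)/def2-SVP in the gas phase. The same comparison offers a reaction energy of -27.2 kcal/mol in electronic energy between the separate, relaxed molecules of the two sides at B3LYP-D3(BJ)/6-31G(d)//B3LYP-D3(BJ)/def2-SVP in the gas phase. The next entry on the board is a reaction energy of -18.1 kcal/mol in electronic energy between the separate, relaxed molecules of the two sides at B3LYP-D3(BJ)/def2-TZVP//B3LYP-D3(BJ)/def2-SVP in the gas phase. We close this column with a reaction energy of -27.6 kcal/mol in electronic energy between the separate, relaxed molecules of the two sides at PBE0-D3(BJ)/def2-TZVP//B3LYP-D3(BJ)/def2-SVP in the gas phase.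

Back to the barrier, and to each level set against the geometry's own, in the same order. For the first basis set, in electronic energy in the gas phase, the change from B3LYP-D3(BJ)/def2-SVP to B3LYP-D3(BJ)/6-31G(d)//B3LYP-D3(BJ)/def2-SVP lowers the barrier, counted from the separated molecules, by 1.2 kcal/mol. For the next, in electronic energy in the gas phase, the change from B3LYP-D3(BJ)/def2-SVP to B3LYP-D3(BJ)/def2-TZVP//B3LYP-D3(BJ)/def2-SVP raises the barrier, counted from the separated molecules, by 4.5 kcal/mol. And for the remaining level, in electronic energy in the gas phase, the change from B3LYP-D3(BJ)/def2-SVP to PBE0-D3(BJ)/def2-TZVP//B3LYP-D3(BJ)/def2-SVP raises the barrier, counted from the separated molecules, by 3.4 kcal/mol.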